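What does an acetyl group on the carbon end of the diazo compound do to its cycloaddition with this fluorinated alkyne?

Let us go slowly, and begin with the drawing. The hydrogen member is `[CH2:1]=[N+:3]=[N-:2].FC(F)[C:5]#[CH:7]>>FC(F)[C:5]1=[CH:7][N:2]=[N:3][CH2:1]1`. In it, C1 carries only hydrogens, C5 carries the difluoromethyl group, and C7 carries one hydrogen. The acetyl member replaces one hydrogen on C1 by an acetyl group, giving `CC(=O)[CH:1]=[N+:3]=[N-:2]`. Everything else stays as it was. C1 is an atom that gains a bond, and the acetyl group therefore sits directly on a reacting atom. Two bonds form in the same step, C1-C5 and N2-C7, and a five-membered ring closes. C1-N3 drops to a single bond, and the triple bond between C5 and C7 becomes the double bond of the ring.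

Take next what a forecaster expected from these drawings. The forecaster reasoned that the carbonyl would pull density from C1 and lower the energy of the dipole's donor orbital. It thought that delocalization onto oxygen would also stabilize the starting molecule. It expected much of that stabilization to be lost as C1 started bonding to C5. It also expected repulsion between the acetyl and difluoromethyl groups as the two approached. The forecaster concluded that the hydrogen member would have the lower barrier and also named a size for the gap.

The setting, unless another is named: electronic energy, ωB97M-V/def2-TZVP//B3LYP-D3(BJ)/def2-SVP, the gas phase, with a barrier measured from the separated molecules. The blind forecast that the hydrogen member would have the lower barrier holds: the barrier in electronic energy above the separated molecules at ωB97M-V/def2-TZVP//B3LYP-D3(BJ)/def2-SVP in the gas phase for the hydrogen member, 10.7 kcal/mol, is lower than that for the acetyl member, 15.4 kcal/mol. On the size of the gap, the blind forecast of 4.0 kcal/mol for the gap by which the hydrogen member would lie below the other, both barriers taken in electronic energy above the separated molecules at ωB97M-V/def2-TZVP//B3LYP-D3(BJ)/def2-SVP in the gas phase, came out 0.7 kcal/mol too small, which counts as a hit. Read across the pair, the barrier in electronic energy above the separated molecules at ωB97M-V/def2-TZVP//B3LYP-D3(BJ)/def2-SVP in the gas phase of the acetyl member lies 4.7 kcal/mol above that of the hydrogen member.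

Now the transition states. By bond order is meant the Wiberg bond order in the IAO basis, at B3LYP-D3(BJ)/def2-SVP. The acetyl group sits on C1. The bond to look at now is C1-C5, where C1 meets the alkyne carbon carrying the difluoromethyl group. The hydrogen member shows 2.21 Å for C1-C5 and 2.39 Å for N2-C7 at the transition state of the hydrogen member, and the acetyl member shows 2.22 Å for C1-C5 and 2.24 Å for N2-C7 at the transition state of the acetyl member. The two members are about the same in the C1-C5 distance and the mean share of their change in bond order that the two forming bonds have made, all at the transition state.

The other forming bond is N2-C7, at the far side of the ring from the acetyl group. N2-C7 at the transition state of the hydrogen member, 2.39 Å, is longer than that bond at the transition state of the acetyl member, 2.24 Å.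

How evenly do the two forming bonds change? The synchronicity at the transition state of the acetyl member, 0.95, is larger than that at the transition state of the hydrogen member, 0.84. As for the position along the path, the transition state is early in both members.

At the end of the step, the reaction energy in electronic energy between the separate, relaxed molecules of the two sides at ωB97M-V/def2-TZVP//B3LYP-D3(BJ)/def2-SVP in the gas phase for the acetyl member, -53.4 kcal/mol, is higher than that for the hydrogen member, -60.5 kcal/mol. For a second reading of the two barriers, the barrier in electronic energy above the separated molecules at B3LYP-D3(BJ)/def2-SVP in the gas phase for the acetyl member, 11.3 kcal/mol, is higher than that for the hydrogen member, 7.1 kcal/mol.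

And how does the N2-C7 distance at the transition state go with the barrier?

In this pair the lower barrier in electronic energy above the separated molecules at ωB97M-V/def2-TZVP//B3LYP-D3(BJ)/def2-SVP in the gas phase goes with the longer N2-C7 distance at the transition state.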